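`COC(=O)O[C:8]1=[CH:9][CH2:5][S:4](=O)(=O)[C:6]1(C)C`

The one position that varies in this case is C8, and four groups are tried there: methoxycarbonyloxy, methyl, methoxymethyl and methoxy. The methoxycarbonyloxy member reacts as `COC(=O)O[C:8]1=[CH:9][CH2:5][S:4](=O)(=O)[C:6]1(C)C>>COC(=O)O[C:8]([CH:9]=[CH2:5])=[C:6](C)C.O=[S:4]=O`, and the other three reactants, `CC1=CCS(=O)(=O)C1(C)C`, `COCC1=CCS(=O)(=O)C1(C)C` and `COC1=CCS(=O)(=O)C1(C)C`, carry their own group at that same place.

Each reactant is a five-membered ring of one sulfur atom and four carbon atoms. In every member S4 is bonded to C5 and C6 and carries two oxygen atoms, C6 bears two methyl groups, and a double bond joins C8 and C9. C5-S4 and C6-S4 break, sulfur dioxide departs, and an open-chain diene remains. As drawn, C5-C9 rises to a double bond, C8-C6 rises to a double bond, and C9-C8 drops to a single bond.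

The varied group stands on a ring carbon that loses no bond to sulfur. C6 is a direct neighbour of C8, and C5 is reached from C8 through C9. The two breaking bonds therefore occupy different places relative to the group. As drawn, the four groups form two pairs. In the methoxycarbonyloxy and methoxy members an oxygen atom is bonded to C8, and in the methyl and methoxymethyl members a carbon atom is. The methoxymethyl group also holds an oxygen atom, one carbon away from the ring.

Two questions are open. How high is the barrier with each group on C8, and which other quantity changes from member to member along with it? The discussion below compares four computed paths, and each statement in it belongs to these four members alone.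

What follows is electronic energy at ωB97M-V/def2-TZVP on geometries from B3LYP-D3(BJ)/def2-SVP in the gas phase, with each barrier counted from the minimum at the reactant end of the path, wherever nothing else is named. In rising order of the barrier in electronic energy above the minimum at the reactant end of the path at ωB97M-V/def2-TZVP//B3LYP-D3(BJ)/def2-SVP in the gas phase: the methoxycarbonyloxy member, 33.4 kcal/mol; the methoxy member, 36.9 kcal/mol, and the methyl member, 37.5 kcal/mol, and the methoxymethyl member, 37.8 kcal/mol, about the same. The four groups cover a range of 4.4 kcal/mol between the lowest and the highest value of the barrier in electronic energy above the minimum at the reactant end of the path at ωB97M-V/def2-TZVP//B3LYP-D3(BJ)/def2-SVP in the gas phase in the series.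

The overall reaction is the next thing to set beside these barriers, with the diene and sulfur dioxide as the end of each path. In rising order of the reaction energy in electronic energy between the minima at the two ends of the path at ωB97M-V/def2-TZVP//B3LYP-D3(BJ)/def2-SVP in the gas phase: the methoxycarbonyloxy member, 10.9 kcal/mol; the methoxymethyl member, 16.4 kcal/mol, and the methyl member, 16.8 kcal/mol, about the same; the methoxy member, 17.9 kcal/mol.

The saddle point itself comes next, beginning with the bond from sulfur to the neighbour of C8. How long is C6-S4 in each member? In rising order of the length of C6-S4 at the transition state: the methoxy member, 2.17 Å; the methyl member, 2.23 Å; the methoxycarbonyloxy member, 2.29 Å; the methoxymethyl member, 2.42 Å.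

Within a single member, the two bonds to sulfur can also be compared directly. C5-S4 at the transition state of the methoxy member, 2.47 Å, is longer than C6-S4, 2.17 Å, and C5-S4 at the transition state of the methyl member, 2.44 Å, is longer than C6-S4, 2.23 Å. In the remaining pair, C5-S4 at the transition state of the methoxycarbonyloxy member, 2.43 Å, is longer than C6-S4, 2.29 Å, and C6-S4 at the transition state of the methoxymethyl member, 2.42 Å, is longer than C5-S4, 2.35 Å.

Lengths leave open how far each path has travelled, and that question calls for a measure of bonding. Here the bond orders are of Wiberg's kind, in the IAO basis, at B3LYP-D3(BJ)/def2-SVP. On that measure, the two breaking bonds have made 55% of their change in bond order on average at the transition state of the methoxy member, and the transition state of the methoxy member is central. Within that same structure, at the transition state of the methoxy member, C6-S4 is less advanced than C5-S4. Turning to the methyl group, the two breaking bonds have made 57% of their change in bond order on average at the transition state of the methyl member, and the transition state of the methyl member is central. With the methoxycarbonyloxy group on C8, the two breaking bonds have made 58% of their change in bond order on average at the transition state of the methoxycarbonyloxy member, and the transition state of the methoxycarbonyloxy member is central. With the methoxymethyl group on C8, the two breaking bonds have made 60% of their change in bond order on average at the transition state of the methoxymethyl member, and the transition state of the methoxymethyl member is late.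

One quantity remains. How evenly do the two breaking bonds change across the four members? In rising order of the synchronicity at the transition state: the methoxy member, 0.81; the methyl member, 0.89, and the methoxycarbonyloxy member, 0.93, and the methoxymethyl member, 0.94, about the same.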